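`CC(C)[C:5](=O)[NH:1][CH3:7]`

Look at the ring of four atoms at the saddle point of this step: N1, C5, H7 and C7. Every bond that changes in the reaction lies inside that ring. Here is the reaction as drawn: `CC(C)[C:5](=O)[NH:1][CH3:7]>>[NH:1]=[CH2:7].CC(C)[CH:5]=O`.

What can you read off the structures? The reactant `[CH3:7][NH:1][C:5](=O)C(C)C` has C5 as a carbonyl carbon, bearing an isopropyl group and joined to N1. N1 in turn carries its own hydrogen and C7, and C7 is a methyl carbon, with H7 as one of its three hydrogens. Now compare the two sides. C7-H7 breaks. N1-C5 breaks. C5-H7 forms, and C7-N1 rises to a double bond. So H7 passes from C7 to C5, and the one molecule becomes two: `[CH2:7]=[NH:1]`, which holds N1 and C7, and `CC(C)[CH:5]=O`, which holds C5 and H7. C5 keeps its double bond to oxygen, and N1 keeps its own hydrogen.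

Two questions are open. How high is the barrier to this step, and what does the step cost from one end to the other? And how far do those numbers differ from level to level?

The saddle point and the minima on both sides were optimised at B3LYP-D3(BJ)/def2-SVP, and each other level you will meet today is a single point on those geometries. The level is B3LYP-D3(BJ)/def2-SVP in the gas phase and the energies are given in electronic energy, unless something else is named; a barrier is counted from the minimum at the reactant end of the path. Start with the geometry's own level, where the calculation finds a barrier of 93.1 kcal/mol in electronic energy above the minimum at the reactant end of the path at B3LYP-D3(BJ)/def2-SVP in the gas phase. Beside it stands a reaction energy in electronic energy between the minima at the two ends of the path at B3LYP-D3(BJ)/def2-SVP in the gas phase that comes to 39.9 kcal/mol.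

What happens when you strip the dispersion term and keep the basis set? You get a barrier of 94.0 kcal/mol in electronic energy above the minimum at the reactant end of the path at B3LYP/def2-SVP//B3LYP-D3(BJ)/def2-SVP in the gas phase. The step as a whole comes out with a reaction energy in electronic energy between the minima at the two ends of the path at B3LYP/def2-SVP//B3LYP-D3(BJ)/def2-SVP in the gas phase that comes to 39.4 kcal/mol. At B3LYP-D3(BJ)/def2-SVP, in electronic energy, the D3(BJ) dispersion term moves the barrier, counted from the minimum at the reactant end of the path, by 0.9 kcal/mol, which counts as about the same.

Next, what does M06-2X/def2-TZVP say, with its own functional and its own basis set? For the saddle point you read a barrier of 94.0 kcal/mol in electronic energy above the minimum at the reactant end of the path at M06-2X/def2-TZVP//B3LYP-D3(BJ)/def2-SVP in the gas phase. For the step from end to end you read a reaction energy in electronic energy between the minima at the two ends of the path at M06-2X/def2-TZVP//B3LYP-D3(BJ)/def2-SVP in the gas phase that comes to 38.6 kcal/mol. Going from B3LYP-D3(BJ)/def2-SVP to M06-2X/def2-TZVP//B3LYP-D3(BJ)/def2-SVP, in electronic energy in the gas phase, moves the barrier, counted from the minimum at the reactant end of the path, by 0.9 kcal/mol, which counts as about the same.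

And what does the last of the levels give? The calculation arrives at a barrier of 93.2 kcal/mol in electronic energy above the minimum at the reactant end of the path at ωB97M-V/def2-TZVP//B3LYP-D3(BJ)/def2-SVP in the gas phase. With it comes a reaction energy in electronic energy between the minima at the two ends of the path at ωB97M-V/def2-TZVP//B3LYP-D3(BJ)/def2-SVP in the gas phase that comes to 37.7 kcal/mol. Going from B3LYP-D3(BJ)/def2-SVP to ωB97M-V/def2-TZVP//B3LYP-D3(BJ)/def2-SVP, in electronic energy in the gas phase, moves the barrier, counted from the minimum at the reactant end of the path, by 0.2 kcal/mol, which counts as about the same.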